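`CC(C)C[C:1]#[CH:5].C[BH:6]C`

Notes to self. Bonds to make and break: C1-B6 and C5-H6 form, B6-H6 breaks, all in `CC(C)C[C:1]#[CH:5].C[BH:6]C>>CC(C)C[C:1](=[CH2:5])[B:6](C)C`. C1 carries the branched chain and C5 is the terminal carbon of the triple bond; B6 carries two methyl groups and H6. C1-C5 is drawn triple on the left and double on the right. As drawn, from left to right, this step is a hydroboration of an alkyne by a free monomeric borane, boron and hydrogen adding to one side over four centres.

The saddle point and the minima on both sides were optimised at B3LYP-D3(BJ)/def2-SVP in gas phase, and each other level is a single point on those geometries. How high is the barrier at the geometry's own level? What do the other levels give for this saddle point? How far does each of those numbers stand from the first one? And what does the reaction energy read at each level?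

Energies are given in electronic energy at B3LYP-D3(BJ)/def2-SVP in the gas phase and a barrier is counted from the complex of the two partners, unless something else is named. The calculation gives a barrier of 6.0 kcal/mol in electronic energy above the complex of the two partners at B3LYP-D3(BJ)/def2-SVP in the gas phase. A swap of basis set brings a barrier of 7.3 kcal/mol in electronic energy above the complex of the two partners at B3LYP-D3(BJ)/6-31G(d)//B3LYP-D3(BJ)/def2-SVP in the gas phase. Next comes a barrier of 6.0 kcal/mol in electronic energy above the complex of the two partners at M06-2X/6-31G(d)//B3LYP-D3(BJ)/def2-SVP in the gas phase, which keeps that basis set and swaps the functional. Another basis set gives a barrier of 7.8 kcal/mol in electronic energy above the complex of the two partners at M06-2X/6-311+G(d,p)//B3LYP-D3(BJ)/def2-SVP in the gas phase. One more, on that same functional, brings a barrier of 7.6 kcal/mol in electronic energy above the complex of the two partners at M06-2X/def2-TZVP//B3LYP-D3(BJ)/def2-SVP in the gas phase. The remaining functional ends the series with a barrier of 2.1 kcal/mol in electronic energy above the complex of the two partners at PBE0-D3(BJ)/def2-TZVP//B3LYP-D3(BJ)/def2-SVP in the gas phase.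

Now the two ends of the path, in the same order of levels. The geometry's own level has a -43.7 kcal/mol reaction energy in electronic energy between the minima at the two ends of the path at B3LYP-D3(BJ)/def2-SVP in the gas phase. The swap of basis set brings a -43.4 kcal/mol reaction energy in electronic energy between the minima at the two ends of the path at B3LYP-D3(BJ)/6-31G(d)//B3LYP-D3(BJ)/def2-SVP in the gas phase. For the other functional on that basis set, the step shows a -41.9 kcal/mol reaction energy in electronic energy between the minima at the two ends of the path at M06-2X/6-31G(d)//B3LYP-D3(BJ)/def2-SVP in the gas phase. The two other basis sets on that functional give a -39.8 kcal/mol reaction energy in electronic energy between the minima at the two ends of the path at M06-2X/6-311+G(d,p)//B3LYP-D3(BJ)/def2-SVP in the gas phase and a -39.2 kcal/mol reaction energy in electronic energy between the minima at the two ends of the path at M06-2X/def2-TZVP//B3LYP-D3(BJ)/def2-SVP in the gas phase. The remaining functional gives a -45.1 kcal/mol reaction energy in electronic energy between the minima at the two ends of the path at PBE0-D3(BJ)/def2-TZVP//B3LYP-D3(BJ)/def2-SVP in the gas phase.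

Last, each barrier against the geometry's own level, again in the same order. For the swap of basis set, from B3LYP-D3(BJ)/def2-SVP to B3LYP-D3(BJ)/6-31G(d)//B3LYP-D3(BJ)/def2-SVP the barrier, counted from the complex of the two partners, rises by 1.3 kcal/mol; both barriers are in electronic energy in the gas phase. With the other functional on that basis set, from B3LYP-D3(BJ)/def2-SVP to M06-2X/6-31G(d)//B3LYP-D3(BJ)/def2-SVP the barrier, counted from the complex of the two partners, moves by 0.0 kcal/mol: the two values count as about the same; both barriers are in electronic energy in the gas phase. For the next basis set, from B3LYP-D3(BJ)/def2-SVP to M06-2X/6-311+G(d,p)//B3LYP-D3(BJ)/def2-SVP the barrier, counted from the complex of the two partners, rises by 1.8 kcal/mol; both barriers are in electronic energy in the gas phase. For the one after it, from B3LYP-D3(BJ)/def2-SVP to M06-2X/def2-TZVP//B3LYP-D3(BJ)/def2-SVP the barrier, counted from the complex of the two partners, rises by 1.6 kcal/mol; both barriers are in electronic energy in the gas phase. And for the remaining functional, from B3LYP-D3(BJ)/def2-SVP to PBE0-D3(BJ)/def2-TZVP//B3LYP-D3(BJ)/def2-SVP the barrier, counted from the complex of the two partners, falls by 3.9 kcal/mol; both barriers are in electronic energy in the gas phase.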